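`[H]/N=C(C)/[C:1](=[C:6](\C)[CH:4]=[CH2:2])[NH2:7]`

Six atoms make up the ring of reacting atoms at the saddle point of this step: N7, C1, C6, C4, C2 and the hydrogen H7 that passes between the two ends. The reactant `[H]/N=C(C)/[C:1](=[C:6](\C)[CH:4]=[CH2:2])[NH2:7]` carries an amino group on C1, and C1 is doubly bonded to C6, which in turn bears a methyl group and the vinyl unit C4-C2. The product `[H]/[N:7]=[C:1](C(C)=N)/[C:6](C)=[CH:4]/[CH3:2]` has the hydrogen on the former methylene end. Reading the two drawings against each other gives the changes. N7-H7 breaks and C2-H7 forms. C1-N7 rises to a double bond, C1-C6 drops to a single bond, C6-C4 rises to a double bond, and C4-C2 drops to a single bond. The neighbouring imine group with its methyl substituent is drawn the same on both sides and takes no part in the list of changing bonds.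

What the drawings leave open is the energy. How high is the barrier for moving H7 across this ring, and how does the number depend on the level at which it is evaluated? A convention is needed before any value is quoted: the level is B3LYP-D3(BJ)/def2-SVP in the gas phase and the energies are given in electronic energy, unless something else is named; a barrier is counted from the minimum at the reactant end of the path. The saddle point and the minima on both sides were optimised at that level, and every other level enters as a single point on those structures.

For the step at the geometry's own level, the calculation finds a barrier in electronic energy above the minimum at the reactant end of the path at B3LYP-D3(BJ)/def2-SVP in the gas phase that comes to 60.7 kcal/mol, accompanied by a reaction energy of 3.0 kcal/mol in electronic energy between the minima at the two ends of the path at B3LYP-D3(BJ)/def2-SVP in the gas phase. What does the dispersion term contribute here? Leaving it out yields a barrier in electronic energy above the minimum at the reactant end of the path at B3LYP/def2-SVP//B3LYP-D3(BJ)/def2-SVP in the gas phase that comes to 61.4 kcal/mol, and at B3LYP-D3(BJ)/def2-SVP, in electronic energy, the D3(BJ) dispersion term moves the barrier, counted from the minimum at the reactant end of the path, by 0.7 kcal/mol, which counts as about the same.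

Next comes a level with another name in both parts. It gives a barrier in electronic energy above the minimum at the reactant end of the path at M06-2X/def2-TZVP//B3LYP-D3(BJ)/def2-SVP in the gas phase that comes to 64.1 kcal/mol, and in electronic energy in the gas phase, the change from B3LYP-D3(BJ)/def2-SVP to M06-2X/def2-TZVP//B3LYP-D3(BJ)/def2-SVP raises the barrier, counted from the minimum at the reactant end of the path, by 3.4 kcal/mol. The companion value for the two ends of the path is a reaction energy of 1.7 kcal/mol in electronic energy between the minima at the two ends of the path at M06-2X/def2-TZVP//B3LYP-D3(BJ)/def2-SVP in the gas phase.

The remaining level returns a barrier in electronic energy above the minimum at the reactant end of the path at ωB97M-V/def2-TZVP//B3LYP-D3(BJ)/def2-SVP in the gas phase that comes to 62.2 kcal/mol and a reaction energy of -0.4 kcal/mol in electronic energy between the minima at the two ends of the path at ωB97M-V/def2-TZVP//B3LYP-D3(BJ)/def2-SVP in the gas phase. Against the geometry's own level, in electronic energy in the gas phase, the change from B3LYP-D3(BJ)/def2-SVP to ωB97M-V/def2-TZVP//B3LYP-D3(BJ)/def2-SVP raises the barrier, counted from the minimum at the reactant end of the path, by 1.5 kcal/mol.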